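The question: in the step `c1ccc([C:5](=[O:6])[N-:1][N+:8]#[C:2]c2ccco2)cc1>>c1ccc(-[c:5]2[o:6][c:2](-c3ccco3)[n:8][n:1]2)cc1`, what is each molecule, and which bonds between the labelled atoms are new or gone? On the left, a phenyl group sits on the carbonyl carbon C5, and a furan ring, attached through the ring carbon next to its oxygen, sits on C2. The step drawn here, read from left to right, is a ring closure of an N-acyl nitrile imine to a 1,3,4-oxadiazole. The reactant is a single open-chain molecule: O6 is double-bonded to C5, C5 is single-bonded to N1, N1 is single-bonded to N8, and N8 is triple-bonded to C2. N1 carries a formal negative charge and N8 a formal positive one, and the molecule as a whole is neutral. C5 has three neighbours, namely O6, N1 and the phenyl group, whereas C2 has two, N8 and the furan ring. The product is a neutral molecule built on a five-membered ring. The ring members, in order, are C5, O6, C2, N8 and N1, and the product carries no formal charges. New on the product side is C2-O6, the one bond that forms, and it joins the two ends of the chain. No pair of atoms bonded in the reactant is separated in the product. With the ring written with localised double bonds, C5-O6 drops to a single bond, N1-C5 rises to a double bond, and C2-N8 drops to a double bond. O6 has two neighbours in the product, C5 and C2, and C2 has three, O6, N8 and the furan ring. Each reaction energy is taken between the reactant and the product, each at its lowest located minimum; both levels are run on one set of geometries, from B3LYP-D3(BJ)/def2-SVP; the energies are electronic, in the gas phase. For this step the calculation gives a reaction energy of -31.4 kcal/mol at B3LYP-D3(BJ)/def2-SVP and of -31.3 kcal/mol at B3LYP-D3(BJ)/def2-TZVP: a shift of +0.1 kcal/mol. In this class, with 134 steps counted, the median shift is +0.9 kcal/mol and eight of ten fall between +0.1 kcal/mol and +1.4 kcal/mol; among those counted, this step lies at the lower end of that span. Given a further step of the class, add 0.9 kcal/mol to the value at B3LYP-D3(BJ)/def2-SVP, and the result estimates that step's reaction energy at B3LYP-D3(BJ)/def2-TZVP, allowing 0.8 kcal/mol (how far that span reaches from its median); that margin is on the change of level alone. Worked on this step, -31.4 kcal/mol plus 0.9 kcal/mol makes -30.5 kcal/mol, against -31.3 kcal/mol at B3LYP-D3(BJ)/def2-TZVP; the difference, 0.8 kcal/mol, is inside the margin. This step's reaction energy is better taken from ωB97M-V/def2-TZVP, which on the same geometries gives -41.0 kcal/mol.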